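`COCc1ccc([N:6]2[CH2:5][C:3]2(C#N)C#N)cc1`

Before I trust any barrier, I look at what hangs on the ring. The ring has three members: one nitrogen, N6, and two carbons, C3 and C5. N6 carries a benzene ring with a methoxymethyl group in the para position. C5 is a plain methylene with two hydrogens. C3 carries two cyano groups and has no hydrogen. The step as drawn is `COCc1ccc([N:6]2[CH2:5][C:3]2(C#N)C#N)cc1>>COCc1ccc([N+:6](=[CH2:5])[C-:3](C#N)C#N)cc1`. As drawn, from left to right, this step is a ring opening of an aziridine to an azomethine ylide.

Reading the two sides against each other, C3-C5 breaks and N6-C5 rises to a double bond. N6 and C3 stay attached to each other, and the drawing puts a formal plus charge on N6 and a formal minus charge on C3, which keeps both cyano groups.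

The saddle point and the minima on both sides were optimised at B3LYP-D3(BJ)/def2-SVP. The levels M06-2X/def2-TZVP and ωB97X-D/def2-TZVP are single points on those structures. Two questions matter to someone planning around this ring. How high is the barrier to opening it? And how far does that number differ from one level to the next?

What follows is electronic energy at B3LYP-D3(BJ)/def2-SVP in the gas phase wherever nothing else is named, with each barrier counted from the reactant at its lowest located minimum. The ring opening has a barrier in electronic energy above the reactant at its lowest located minimum at B3LYP-D3(BJ)/def2-SVP in the gas phase that comes to 24.3 kcal/mol. Next comes a barrier in electronic energy above the reactant at its lowest located minimum at M06-2X/def2-TZVP//B3LYP-D3(BJ)/def2-SVP in the gas phase that comes to 32.4 kcal/mol. The third level brings a barrier in electronic energy above the reactant at its lowest located minimum at ωB97X-D/def2-TZVP//B3LYP-D3(BJ)/def2-SVP in the gas phase that comes to 30.8 kcal/mol.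

What about the two ends of the step, the closed ring with no formal charges against the open form with two? For this pair the calculation finds a -2.1 kcal/mol reaction energy in electronic energy between the separate, relaxed molecules of the two sides at B3LYP-D3(BJ)/def2-SVP in the gas phase. Beside it stands a 5.5 kcal/mol reaction energy in electronic energy between the separate, relaxed molecules of the two sides at M06-2X/def2-TZVP//B3LYP-D3(BJ)/def2-SVP in the gas phase. The third figure is a 4.4 kcal/mol reaction energy in electronic energy between the separate, relaxed molecules of the two sides at ωB97X-D/def2-TZVP//B3LYP-D3(BJ)/def2-SVP in the gas phase.

Now for the barrier again, with each single-point level set against the level of the geometry. In electronic energy in the gas phase, the change from B3LYP-D3(BJ)/def2-SVP to M06-2X/def2-TZVP//B3LYP-D3(BJ)/def2-SVP raises the barrier, counted from the reactant at its lowest located minimum, by 8.1 kcal/mol. In electronic energy in the gas phase, the change from B3LYP-D3(BJ)/def2-SVP to ωB97X-D/def2-TZVP//B3LYP-D3(BJ)/def2-SVP raises the barrier, counted from the reactant at its lowest located minimum, by 6.5 kcal/mol.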